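Notes to self, reading the groups at the reacting atoms straight off the drawing: `c1ccc([CH:2]=[N+:3]=[N-:4])cc1.CC(=O)[C:5]#[CH:1]>>CC(=O)[C:5]1=[CH:1][C@@H:2](c2ccccc2)[N:3]=[N:4]1`.

The step drawn here, read from left to right, is a 1,3-dipolar cycloaddition of a diazo compound to an alkyne.

On the left stands the diazo compound. C2 is its carbon: it carries a phenyl ring directly, plus one hydrogen, and it is drawn double-bonded to N3. N3 is the middle nitrogen of the chain, formally positive, and its only neighbours are C2 and N4. N4 is the terminal nitrogen, formally negative, with no substituent on it.

On the right stands the alkyne, and its two carbons differ. C1 carries a single hydrogen. C5 carries an acetyl group, so a carbonyl carbon sits right next to C5, with the methyl group on that carbonyl carbon.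

Two bonds form in this step: C2-C1 and N4-C5. C2-C1 joins the phenyl-bearing carbon to the hydrogen-bearing alkyne carbon. N4-C5 joins the terminal nitrogen to the acetyl-bearing alkyne carbon. C2-N3 drops to a single bond. C1-C5 drops to a double bond.

New in the product `CC(=O)[C:5]1=[CH:1][C@@H:2](c2ccccc2)[N:3]=[N:4]1` is a five-membered ring of C1, C2, N3, N4 and C5, holding one carbon-carbon double bond and one nitrogen-nitrogen double bond, and the formal charges are gone. C2 now bears four different substituents: its hydrogen, the phenyl ring, C1 and N3, and it is drawn with a defined configuration. C5 keeps the acetyl group and C1 keeps its hydrogen, while N3 and N4 carry nothing outside the ring.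

Counted from the separated molecules; in this class two molecules meet at the saddle point; all at B3LYP-D3(BJ)/def2-SVP, geometries and harmonic frequencies too, as ideal gases at 298.15 K and 1 atm each.

Added here are the changes in zero-point energy and thermal enthalpy and the entropy term, which is minus the temperature times the change in entropy.

7.4 kcal/mol in electronic energy, 20.0 kcal/mol in free energy: a correction of +12.6 kcal/mol.

The entropy term alone comes to +12.1 kcal/mol: at the saddle point two molecules move as one unit, and free motion has turned into vibration.

227 reactions counted for the class: a median correction of +12.8 kcal/mol, four in five between +11.6 kcal/mol and +14.4 kcal/mol; here it lies inside that range.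

For a further reaction of the class: its electronic barrier plus 12.8 kcal/mol, margin 1.6 kcal/mol: enough in at least four of five counted reactions.

Here: 20.2 kcal/mol by the sum, 20.0 kcal/mol by the calculation: 0.2 kcal/mol apart, inside the margin.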